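I start with the bonds that have to break in `COC(=O)[C@@:5]12[C@H](Br)[C@@H](C)[C@@H:4]([CH:6]=[CH:8]1)[O:2][C:3]2=O>>COC(=O)[C:5]1=[CH:8][CH:6]=[CH:4][C@H](C)[C@H]1Br.O=[C:3]=[O:2]`: C5-C3 and C4-O2. Two bonds break, and no bond forms between atoms that were apart. As drawn, from left to right, this step is a retro-Diels-Alder loss of carbon dioxide from the bicyclic adduct of a 2-pyrone and an alkene.

Now I read the drawing atom by atom. C5 is a quaternary bridgehead. It carries the ester group, the carbon bearing bromine, C8 and the lactone carbonyl carbon C3. C4 is the other bridgehead. It carries O2, C6 and the carbon bearing the methyl group. Three bridges join C5 and C4: C8 and C6 with their double bond, C3 and O2 of the lactone, and the two saturated carbons with bromine and methyl. I check the lactone bridge once more: O2 sits between C3 and C4. That bridge is the part that leaves. C3, its carbonyl oxygen and O2 go off as carbon dioxide, `O=[C:3]=[O:2]`, and the O2-C3 bond rises to a double bond.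

What stays is `COC(=O)[C:5]1=[CH:8][CH:6]=[CH:4][C@H](C)[C@H]1Br`. I count six atoms in its ring. There C5-C8 rises to a double bond, C6-C4 rises to a double bond, and C8-C6 drops to a single bond. The ester group stays on C5. The carbons with bromine and methyl stay in the ring.

That settles the drawing. It holds no energies and no distances, and I need both, so I turn to the calculation. The level is B3LYP-D3(BJ)/def2-SVP in the gas phase and the energies are given in electronic energy, unless something else is named; a barrier is counted from the minimum at the reactant end of the path. By bond order is meant the Wiberg bond order in the IAO basis.

How long are C5-C3 and C4-O2 at a point on the path? 26% into the stretch of the path in which the bonds change, the electronic energy at B3LYP-D3(BJ)/def2-SVP in the gas phase stands at 20.7 kcal/mol above the minimum at the reactant end of the path; C5-C3 is 1.65 Å long (bond order 0.79), C4-O2 is 1.88 Å long (0.62).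

Where does the transition state lie? The transition state comes at 50% of the stretch of the path in which the bonds change.

How high is that saddle point? The calculation gives a barrier of 28.2 kcal/mol in electronic energy above the minimum at the reactant end of the path at B3LYP-D3(BJ)/def2-SVP in the gas phase. Right beside it stands a barrier of 35.1 kcal/mol in electronic energy above the minimum at the reactant end of the path at ωB97M-V/def2-TZVP//B3LYP-D3(BJ)/def2-SVP in the gas phase.

Do C4-O2 and C5-C3 change together or one after the other? Along the path C4-O2 changes before C5-C3. I fix that and keep going.

Now I look at C5-C3 and C4-O2 once more, on the product side of the saddle point. 97% into the stretch of the path in which the bonds change, the electronic energy at B3LYP-D3(BJ)/def2-SVP in the gas phase stands at 6.7 kcal/mol above the minimum at the reactant end of the path; C5-C3 is 2.40 Å long (bond order 0.07), C4-O2 is 2.39 Å long (0.03). The point at 97% of that stretch is not the path's end: its energy stands 30.0 kcal/mol above the minimum at the product end of the path. The step as a whole has a -23.3 kcal/mol reaction energy in electronic energy between the minima at the two ends of the path at B3LYP-D3(BJ)/def2-SVP in the gas phase.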